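`Cl[C:5]#[N+:9][O-:7].O=C1CCC[C:1](Cl)=[CH:8]1`

Five atoms make up the ring in which the bonds change: C1 and C8 of `O=C1[CH:8]=[C:1](Cl)CCC1`, and C5, N9 and O7 of `[O-:7][N+:9]#[C:5]Cl`. In the second molecule these three stand in a row, with a chlorine on C5, a formal positive charge on N9 and a formal negative charge on O7. In the enone C1 carries a chlorine, and C8 is the neighbour of the carbonyl carbon.

Which bonds must change to reach `O=C1CCC[C@:1]2(Cl)[C:5](Cl)=[N:9][O:7][C@H:8]12`? C5-C1 forms and O7-C8 forms. C5-N9 drops to a double bond, and C1-C8 drops to a single bond. The whole step reads `Cl[C:5]#[N+:9][O-:7].O=C1CCC[C:1](Cl)=[CH:8]1>>O=C1CCC[C@:1]2(Cl)[C:5](Cl)=[N:9][O:7][C@H:8]12`.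

What does the product look like as drawn? A new ring of five atoms shares the C1-C8 edge with the six-membered ketone ring, and both chlorines are still in place, one on C1 and one on C5.

How high is the saddle point, and above what? A convention comes in here: barriers are counted from the separated molecules; unless something else is named they are given in electronic energy, in the gas phase, at ωB97M-V/def2-TZVP//B3LYP-D3(BJ)/def2-SVP.

What does the climb cost from two molecules that have yet to meet? The calculation finds a barrier in electronic energy above the separated molecules at ωB97M-V/def2-TZVP//B3LYP-D3(BJ)/def2-SVP in the gas phase that comes to 13.0 kcal/mol.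

What is the figure when the two partners have already come together in a complex? The same saddle point then has a barrier in electronic energy above the complex of the two partners at ωB97M-V/def2-TZVP//B3LYP-D3(BJ)/def2-SVP in the gas phase that comes to 18.4 kcal/mol.

How far apart do the two zeros lie at the level of the geometry itself? There, counted from the complex of the two partners the barrier in electronic energy at B3LYP-D3(BJ)/def2-SVP in the gas phase is 7.7 kcal/mol higher than counted from the separated molecules. The depth of the complex is no sharp number here: in a double-zeta basis close partners borrow each other's basis functions, and that lowers both the complex and the transition state by a few kcal/mol against the separated molecules.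

What do other levels make of the same geometries? Side by side, the barrier in electronic energy above the separated molecules in the gas phase, always with the saddle point and the minima on both sides as optimised at B3LYP-D3(BJ)/def2-SVP, comes to 7.3 kcal/mol at B3LYP-D3(BJ)/def2-SVP, 8.0 kcal/mol at PBE0-D3(BJ)/def2-SVP, 12.6 kcal/mol at ωB97X-D/6-311+G(d,p), 16.2 kcal/mol at ωB97X-D/def2-TZVP and 13.0 kcal/mol at ωB97M-V/def2-TZVP.

How does each compare with the geometry's own level? For the nearest relative, set against B3LYP-D3(BJ)/def2-SVP, PBE0-D3(BJ)/def2-SVP//B3LYP-D3(BJ)/def2-SVP moves the barrier, counted from the separated molecules, by 0.8 kcal/mol, which counts as about the same, both in electronic energy in the gas phase. For the next functional with its first basis, set against B3LYP-D3(BJ)/def2-SVP, ωB97X-D/6-311+G(d,p)//B3LYP-D3(BJ)/def2-SVP raises the barrier, counted from the separated molecules, by 5.4 kcal/mol, both in electronic energy in the gas phase. With its other basis, set against B3LYP-D3(BJ)/def2-SVP, ωB97X-D/def2-TZVP//B3LYP-D3(BJ)/def2-SVP raises the barrier, counted from the separated molecules, by 9.0 kcal/mol, both in electronic energy in the gas phase.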